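In this case the forecaster could see the drawn structures, the bonds that change, the level and the medium. It could see no energy, no length and no bond order from the calculation, and this discussion keeps what it reasoned apart from what was later found. The step as drawn is `CC[C:1]#[N+:3][O-:7].C[C:4]#[C:6]C=O>>CC[c:1]1[n:3][o:7][c:6](C=O)[c:4]1C`. As drawn, from left to right, this step is a 1,3-dipolar cycloaddition of a nitrile oxide to an alkyne. Partner A is `CC[C:1]#[N+:3][O-:7]`, which bears C1, N3 and O7, and partner B is `C[C:4]#[C:6]C=O`, which bears C4 and C6.

The structures themselves can be read directly. C1 bears the ethyl group and is joined by a triple bond to N3, which bears O7. C4 bears a methyl group, C6 bears the aldehyde group, and a triple bond joins these two carbons. C1-C4 and O7-C6 form, and the ring that closes holds five atoms: C1, N3, O7, C6 and C4.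

The forecaster reasoned that the aldehyde group on C6 would withdraw electron density from the triple bond. The forecaster judged that the methyl and ethyl groups would stay out of the way of the approach. From this it expected a barrier somewhat below that of an alkyne without such an activating group. On the geometry, the forecaster reasoned that C1-C4 should be the shorter of the two new contacts because the carbon of partner A should be the better acceptor and the carbon-carbon bond the stronger one being formed. It also reasoned that the aldehyde group would help the oxygen approach, so that the gap between the two distances should stay moderate. The forecaster argued that closing the ring would release a great deal of energy, and it expected the saddle point to sit early on the path.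

The calculation can now speak, and the overall course of the step is the place to begin: the path runs in one stage. Its saddle point has C1-C4 measuring 2.15 Å at the transition state. The forecast of 2.20 Å for C1-C4 proved 0.05 Å too long, which counts as a hit. The carbon-oxygen contact stands at O7-C6 measuring 2.41 Å. The forecast of 2.40 Å for O7-C6 proved 0.01 Å too short, which counts as a hit. For comparison, the finished ring has C1-C4 measuring 1.44 Å at the product end of the path and O7-C6 measuring 1.35 Å.

Lengths alone leave open how far the electrons have moved, and the bond orders address that question. Bond orders are Wiberg bond orders in the IAO basis and charges are IAO charges, at B3LYP-D3(BJ)/def2-SVP. For the two new bonds, the saddle point carries a bond order of 0.30 for C1-C4 at the transition state and a bond order of 0.17 for O7-C6. The bonds of the two partners stand at a bond order of 1.43 for N3-O7, a bond order of 2.10 for C1-N3 and a bond order of 2.46 for C4-C6. C1-C4 stands at 25% of its change in bond order, and O7-C6 stands at 15% of its change in bond order. On average the two forming bonds stand at 20% of their change in bond order, and the two new bonds give a synchronicity of 0.75 at the transition state. The blind forecast that the transition state would be early holds: the saddle point is early.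

The energies remain. The setting, unless another is named: electronic energy, PBE0-D3(BJ)/def2-TZVP//B3LYP-D3(BJ)/def2-SVP, the gas phase, with a barrier measured from the complex of the two partners. Across the whole step, the calculation gives a -81.6 kcal/mol reaction energy in electronic energy between the minima at the two ends of the path at PBE0-D3(BJ)/def2-TZVP//B3LYP-D3(BJ)/def2-SVP in the gas phase. Splitting the saddle point into its two partners separates the cost of deforming each one from the contact between them. The 16.2 kcal/mol of electronic energy to distort partner A, the 8.0 kcal/mol of electronic energy to distort partner B and the electronic interaction energy of -13.9 kcal/mol between them add up to the barrier of 10.3 kcal/mol in electronic energy above the separated molecules at B3LYP-D3(BJ)/def2-SVP in the gas phase. The electronic distortion energy of partner A at B3LYP-D3(BJ)/def2-SVP in the gas phase, 16.2 kcal/mol, is larger than that of partner B, 8.0 kcal/mol. The climb itself comes out as a barrier of 15.1 kcal/mol in electronic energy above the complex of the two partners at PBE0-D3(BJ)/def2-TZVP//B3LYP-D3(BJ)/def2-SVP in the gas phase. The blind forecast of 12.0 kcal/mol for the barrier in electronic energy above the complex of the two partners at PBE0-D3(BJ)/def2-TZVP//B3LYP-D3(BJ)/def2-SVP in the gas phase proved 3.1 kcal/mol too low.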